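Five atoms make up the ring in which the bonds change at the saddle point of `C=C/[CH:5]=[N+:1](/C)[O-:4].N#CC[C:7]#[CH:9]>>C=C[C@H:5]1[N:1](C)[O:4][CH:9]=[C:7]1CC#N`: C5, N1, O4, C9 and C7.

Which bonds have to change between the two sides? On the left, C5 carries the vinyl group and a hydrogen and is double-bonded to N1. N1 bears a formal positive charge, a methyl group and O4, which bears the formal negative charge. In the second molecule, C7 and C9 are the two ends of a triple bond: C7 carries the cyanomethyl group and C9 a hydrogen. Two bonds form, C5-C7 and O4-C9. C5-N1 drops to a single bond, and C7-C9 drops to a double bond.

The step drawn here, read from left to right, is a 1,3-dipolar cycloaddition of a nitrone to an alkyne.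

Where do the structures of this step come from? The saddle point and the minima on both sides were optimised at B3LYP-D3(BJ)/def2-SVP, and every other level named here is a single point on those geometries.

How high is the barrier at the level of the geometries, and what is the reaction energy? The level is B3LYP-D3(BJ)/def2-SVP in the gas phase, the energies are given in electronic energy and a barrier is counted from the separated molecules, unless something else is named. The calculation finds a 7.7 kcal/mol barrier at B3LYP-D3(BJ)/def2-SVP in the gas phase, in electronic energy, above the separated molecules. The step as a whole comes with a -46.2 kcal/mol reaction energy at B3LYP-D3(BJ)/def2-SVP in the gas phase, in electronic energy, between the separate, relaxed molecules of the two sides.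

What do the single points give? Two of the levels share a basis set, and these come first. One of them yields a 15.4 kcal/mol barrier at B3LYP/6-31G(d)//B3LYP-D3(BJ)/def2-SVP in the gas phase, in electronic energy, above the separated molecules. For the whole step it has a -40.5 kcal/mol reaction energy at B3LYP/6-31G(d)//B3LYP-D3(BJ)/def2-SVP in the gas phase, in electronic energy, between the separate, relaxed molecules of the two sides. Set against B3LYP-D3(BJ)/def2-SVP, B3LYP/6-31G(d)//B3LYP-D3(BJ)/def2-SVP raises the barrier, counted from the separated molecules, by 7.7 kcal/mol; both barriers are in electronic energy in the gas phase.

And the partner level on that basis set? Its barrier is a 6.7 kcal/mol barrier at B3LYP-D3(BJ)/6-31G(d)//B3LYP-D3(BJ)/def2-SVP in the gas phase, in electronic energy, above the separated molecules. The whole step stands at a -47.9 kcal/mol reaction energy at B3LYP-D3(BJ)/6-31G(d)//B3LYP-D3(BJ)/def2-SVP in the gas phase, in electronic energy, between the separate, relaxed molecules of the two sides.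

What remains are two levels that have another basis set in common, each with a functional of its own. What does each say of this saddle point? The first has a 12.9 kcal/mol barrier at M06-2X/def2-TZVP//B3LYP-D3(BJ)/def2-SVP in the gas phase, in electronic energy, above the separated molecules. Its figure for the whole step is a -45.2 kcal/mol reaction energy at M06-2X/def2-TZVP//B3LYP-D3(BJ)/def2-SVP in the gas phase, in electronic energy, between the separate, relaxed molecules of the two sides. Set against B3LYP-D3(BJ)/def2-SVP, M06-2X/def2-TZVP//B3LYP-D3(BJ)/def2-SVP raises the barrier, counted from the separated molecules, by 5.2 kcal/mol; both barriers are in electronic energy in the gas phase.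

The second has an 11.5 kcal/mol barrier at ωB97M-V/def2-TZVP//B3LYP-D3(BJ)/def2-SVP in the gas phase, in electronic energy, above the separated molecules. Across the whole step it has a -48.5 kcal/mol reaction energy at ωB97M-V/def2-TZVP//B3LYP-D3(BJ)/def2-SVP in the gas phase, in electronic energy, between the separate, relaxed molecules of the two sides. Set against B3LYP-D3(BJ)/def2-SVP, ωB97M-V/def2-TZVP//B3LYP-D3(BJ)/def2-SVP raises the barrier, counted from the separated molecules, by 3.8 kcal/mol; both barriers are in electronic energy in the gas phase.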